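The azide `Clc1ccc([N:8]=[N+:3]=[N-:1])cc1` carries a para-chlorophenyl ring on N8, while its other end, N1, carries nothing but the central nitrogen N3. The alkene `C[C:5](C)=[CH2:9]` is just as uneven as drawn: C5 bears two methyl groups, and C9 is a plain methylene end.

Which bonds can these two molecules make? Two ends meet two ends, so there are two ways to close a ring. On the substituted carbon at terminal nitrogen path the new bonds are N8-C9 and N1-C5, and the product is `C[C:5]1(C)[N:1]=[N:3][N:8](c2ccc(Cl)cc2)[CH2:9]1`. On the substituted carbon at substituted nitrogen path the new bonds are N8-C5 and N1-C9, and the product is `C[C:5]1(C)[N:8](c2ccc(Cl)cc2)[N:3]=[N:1][CH2:9]1`. In each case the reacting atoms form a ring of five atoms at the transition state, and in each case the carbon-carbon double bond of the alkene and the N8-N3 double bond of the azide are drawn single in the product.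

What would one say from the structures alone? The forecaster reasoned that the terminal nitrogen should be the electrophilic end of the azide and the aryl-bearing nitrogen the nucleophilic end. It thought that the alkene would act as the donor, with its occupied frontier orbital weighted toward the methylene carbon. The forecaster argued that the best overlap should therefore join N1 and C9, and that positive character would then gather on C5, where the two methyl groups should support it. Against this the forecaster pictured the aryl group and the two methyl groups having to come near each other on that same path. The forecaster judged that the electronic side would outweigh this, and it expected a clear gap between the two barriers.

For all energies that come now, barriers are counted from the separated molecules; unless something else is named they are given in electronic energy, in the gas phase, at ωB97M-V/def2-TZVP//B3LYP-D3(BJ)/def2-SVP. On the question of which barrier is which, the blind forecast that the substituted carbon at substituted nitrogen path would have the lower barrier holds: the barrier in electronic energy above the separated molecules at ωB97M-V/def2-TZVP//B3LYP-D3(BJ)/def2-SVP in the gas phase on the substituted carbon at terminal nitrogen path, 21.2 kcal/mol, is higher than that on the substituted carbon at substituted nitrogen path, 19.8 kcal/mol.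

How wide is the gap? In the calculation, the barrier in electronic energy above the separated molecules at ωB97M-V/def2-TZVP//B3LYP-D3(BJ)/def2-SVP in the gas phase of the substituted carbon at terminal nitrogen path lies 1.4 kcal/mol above that of the substituted carbon at substituted nitrogen path. The blind forecast of 2.5 kcal/mol for the gap by which the substituted carbon at substituted nitrogen path would lie below the other, both barriers taken in electronic energy above the separated molecules at ωB97M-V/def2-TZVP//B3LYP-D3(BJ)/def2-SVP in the gas phase, came out 1.1 kcal/mol too large, which counts as a hit. By these barriers, the substituted carbon at substituted nitrogen path is favoured over the substituted carbon at terminal nitrogen path, of the paths computed.

Where do the products lie? Here the optimised structures on the two sides enter, and the reaction energy in electronic energy between the separate, relaxed molecules of the two sides at ωB97M-V/def2-TZVP//B3LYP-D3(BJ)/def2-SVP in the gas phase on the substituted carbon at substituted nitrogen path, -28.3 kcal/mol, is higher than that on the substituted carbon at terminal nitrogen path, -31.9 kcal/mol.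

How far along are the saddle points? A word on the measure is needed: by bond order is meant the Wiberg bond order in the IAO basis, at B3LYP-D3(BJ)/def2-SVP. By that measure, the transition state is early in both paths. For the two new bonds of each path, the mean share of their change in bond order that the two forming bonds have made at the transition state of the substituted carbon at substituted nitrogen path, 34%, and that at the transition state of the substituted carbon at terminal nitrogen path, 34%, are about the same.

How is this share spread over the two new bonds? In the one ring, N8-C9 stands at 32% of its change in bond order at the transition state of the substituted carbon at terminal nitrogen path, and N1-C5 stands at 36% of its change in bond order. In the other ring, N8-C5 stands at 28% of its change in bond order at the transition state of the substituted carbon at substituted nitrogen path, and N1-C9 stands at 41% of its change in bond order. Condensed into one figure for each saddle point, the synchronicity at the transition state of the substituted carbon at terminal nitrogen path, 0.95, is larger than that at the transition state of the substituted carbon at substituted nitrogen path, 0.82.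

What remains of the gap when the energies are taken at the level of the geometries themselves? There, the barrier in electronic energy above the separated molecules at B3LYP-D3(BJ)/def2-SVP in the gas phase on the substituted carbon at terminal nitrogen path, 14.9 kcal/mol, is higher than that on the substituted carbon at substituted nitrogen path, 13.2 kcal/mol.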